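Read as drawn, the ylide `C/[N+:5]([CH2-:7])=[CH:9]\C#N` carries a methyl group on N5, an unsubstituted methylene end at C7 with the formal negative charge, and a cyano group on C9. The alkyne `C1CC1[C:1]#[CH:4]` bears a cyclopropyl ring on C1 and a lone hydrogen on C4. In the product `C[N:5]1[CH2:7][CH:4]=[C:1](C2CC2)[C@@H:9]1C#N` the substituted carbons are joined: C9-C1 forms, C7-C4 forms, the double bond N5-C9 drops to a single bond, and the triple bond C1-C4 drops to a double bond. The drawn product is a five-membered ring.

There is one saddle point for this step. How high is its barrier, and what does that figure depend upon? Which kind of energy is quoted, and from which starting point is it counted?

A convention comes before any value: barriers are counted from the separated molecules; unless something else is named they are given in electronic energy, in the gas phase, at ωB97M-V/def2-TZVP//B3LYP-D3(BJ)/def2-SVP. On these terms the cycloaddition has a 2.4 kcal/mol barrier in electronic energy above the separated molecules at ωB97M-V/def2-TZVP//B3LYP-D3(BJ)/def2-SVP in the gas phase.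

The kinds of energy are taken in turn, beginning with the vibrational ground state. Here the calculation gives a 3.6 kcal/mol barrier in electronic energy with zero-point energy above the separated molecules at ωB97M-V/def2-TZVP//B3LYP-D3(BJ)/def2-SVP in the gas phase. The enthalpy of activation is the difference in heat content between the saddle point and its reference, that is, the electronic energy together with zero-point and thermal contributions. For this case it appears as a 3.2 kcal/mol barrier in enthalpy above the separated molecules at ωB97M-V/def2-TZVP//B3LYP-D3(BJ)/def2-SVP in the gas phase. The free energy comes next, and the computed value is a 15.7 kcal/mol barrier in free energy (harmonic, 1 atm) above the separated molecules at ωB97M-V/def2-TZVP//B3LYP-D3(BJ)/def2-SVP in the gas phase. With the other treatment of the low modes the same saddle point stands at a 16.5 kcal/mol barrier in free energy (low modes after Grimme, 1 atm) above the separated molecules at ωB97M-V/def2-TZVP//B3LYP-D3(BJ)/def2-SVP in the gas phase. A change of the standard state leaves a 14.6 kcal/mol barrier in free energy (low modes after Grimme, 1 M) above the separated molecules at ωB97M-V/def2-TZVP//B3LYP-D3(BJ)/def2-SVP in the gas phase.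

The second question concerns the point from which the count begins. What does the same saddle point cost when the count begins where the two molecules have already met? For that starting point one finds an 8.4 kcal/mol barrier in electronic energy above the complex of the two partners at ωB97M-V/def2-TZVP//B3LYP-D3(BJ)/def2-SVP in the gas phase. In free energy the result is a 10.4 kcal/mol barrier in free energy (low modes after Grimme, 1 M) above the complex of the two partners at ωB97M-V/def2-TZVP//B3LYP-D3(BJ)/def2-SVP in the gas phase. How far apart do the two starting points lie at the level of the geometry optimisation? There, counted from the complex of the two partners the barrier in electronic energy at B3LYP-D3(BJ)/def2-SVP in the gas phase is 7.2 kcal/mol higher than counted from the separated molecules. One caution: in a basis of this size each partner borrows the other's basis functions once the two are close, which lowers the complex and the transition state by a few kcal/mol against the separated molecules (basis-set superposition).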